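`C[C:5](=[O:6])[C:7](c1ccccn1)=[C:8]=[O:9].[CH2:4]=[O:1]`

Next to the reacting atoms stand a methyl group, on C5, and a pyridine ring, on C7, in the reaction `C[C:5](=[O:6])[C:7](c1ccccn1)=[C:8]=[O:9].[CH2:4]=[O:1]>>C[C:5]1=[C:7](c2ccccn2)[C:8](=[O:9])[O:1][CH2:4][O:6]1`. As drawn, from left to right, this step is a [4+2] cycloaddition of an alpha-oxoketene with a carbonyl compound to a 1,3-dioxin-4-one. In `C[C:5](=[O:6])[C:7](=[C:8]=[O:9])c1ccccn1`, C5 is double-bonded to O6, and C7 is double-bonded to the ketene carbon C8, which also has a double bond to O9. The pyridine ring is joined to C7 through the ring carbon next to the ring nitrogen. Formaldehyde, `[CH2:4]=[O:1]`, brings the carbonyl pair C4 and O1, with two hydrogens on C4. Two bonds form: O6-C4 and C8-O1. C4-O1 drops to a single bond. O6-C5 drops to a single bond. C7-C8 drops to a single bond. C5-C7 rises to a double bond. In the product `C[C:5]1=[C:7](c2ccccn2)[C:8](=[O:9])[O:1][CH2:4][O:6]1`, C5, C7, C8, O1, C4 and O6 make up a six-membered ring, in which C4 is a methylene carbon between two ring oxygens and O9 is a carbonyl oxygen outside the ring. Barriers are told in electronic energy, at B3LYP-D3(BJ)/def2-SVP; a barrier is counted from the separated molecules; no structure was relaxed in a solvent model: each such model acts on the gas-phase geometries as they are. The barrier of this step is 4.7 kcal/mol in the gas phase, 6.7 kcal/mol in a conductor-like polarizable continuum model of acetonitrile, a shift of +2.0 kcal/mol with the change of medium. Among the steps counted for the class, 86 in all, a median shift of +2.6 kcal/mol is found, and a span of +1.2 kcal/mol to +3.4 kcal/mol for eight of ten; this step is one of the counted; it lies within that span. Should a further step of the class come up, the barrier in the gas phase plus 2.6 kcal/mol serves as the estimate of the one in the conductor-like model of acetonitrile; that estimate has a margin of 1.4 kcal/mol, the farthest that the span runs from its median; the margin takes up the spread of the shift: how near a continuum model comes to a real solvent is another matter; the margin of this class is larger than half of its median shift (1.4 kcal/mol against 2.6 kcal/mol): in eight of ten counted steps the barrier shifts the same way, by +1.2 kcal/mol at one end and +3.4 kcal/mol at the other. Worked through for this step, 4.7 kcal/mol plus 2.6 kcal/mol equals 7.3 kcal/mol; in the conductor-like model of acetonitrile the calculation finds 6.7 kcal/mol; the gap, 0.6 kcal/mol, lies inside the margin; with nothing added the gap would be 2.0 kcal/mol.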